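On seeing `[H]/N=[C:8](/[C:4](C)=[N:5]\C)[NH:1]N>>C[N:5]([C:4](C)=[C:8]=N)[NH:1]N`, the forecaster thought of a nitrogen substituent shifting across a short backbone. Put yourself in that seat and read the drawing with me. On the left, N1 carries a terminal amino group and is bonded to C8. C8 also bears a nitrogen through a double bond, and it is joined to C4. C4 carries a methyl group and a double bond to N5, and N5 carries the other methyl group.

What has to change? N1-N5 forms and N1-C8 breaks. C8-C4 rises to a double bond, and C4-N5 drops to a single bond. On the right you find N1 sitting on N5, with a ketenimine unit running through C4 and C8.

What would you make of this with only the drawing in hand? The forecaster pictured N1 bridging both ends of a ring of four atoms. N1, C8, C4 and N5 would make up that ring. It judged such a migration to be electronically awkward. It reasoned that the lone pair of N1 would have to reach N5 while N1-C8 was still partly intact. It expected the growing ketenimine to force C8 toward linearity inside a small ring.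

And the balance of bonds? The forecaster argued that the step would give up a strong carbon-nitrogen bond and a conjugated amidrazone for a weaker nitrogen-nitrogen bond and a ketenimine. The step should therefore be clearly uphill, and the transition state should resemble the product.

Could the substituents rescue it? The forecaster judged that the methyl groups would do little to help. It thought N5 would be a poor acceptor for a second nitrogen. The new bond would also place three nitrogens in a row.

From all this the forecaster concluded that the transition state would be late. The ketenimine should have largely developed by then. The forecaster guessed a figure for the barrier. It expected N1-C8 to be stretched and the forming N1-N5 to be short already.

Now you can turn to the calculation. What follows is electronic energy at M06-2X/def2-TZVP on geometries from B3LYP-D3(BJ)/def2-SVP in the gas phase wherever nothing else is named, with each barrier counted from the minimum at the reactant end of the path. The overall step carries a 41.9 kcal/mol reaction energy in electronic energy between the minima at the two ends of the path at M06-2X/def2-TZVP//B3LYP-D3(BJ)/def2-SVP in the gas phase.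

How high is the climb? The calculation gives a barrier of 88.8 kcal/mol in electronic energy above the minimum at the reactant end of the path at M06-2X/def2-TZVP//B3LYP-D3(BJ)/def2-SVP in the gas phase. The blind forecast of 55.0 kcal/mol for the barrier in electronic energy above the minimum at the reactant end of the path at M06-2X/def2-TZVP//B3LYP-D3(BJ)/def2-SVP in the gas phase lies 33.8 kcal/mol under the calculated value.

Next, the geometry, and you should begin with the bond that leaves. It starts from an N1-C8 distance of 1.39 Å at the reactant end of the path. Then comes an N1-C8 distance of 1.58 Å at the transition state. The forecast of 1.95 Å for N1-C8 is 0.37 Å longer than the calculated value.

What about the new bond? It ends the path with an N1-N5 distance of 1.42 Å at the product end of the path, and on the way it passes through an N1-N5 distance of 1.78 Å at the transition state. The forecast of 1.85 Å for N1-N5 is 0.07 Å longer than the calculated value and counts as a hit.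

Lengths alone leave open how the electrons are shared out, so bring in two further measures. The charges are IAO charges and the bond orders are of Wiberg's kind, in the IAO basis, at B3LYP-D3(BJ)/def2-SVP. The two bonds that form and break carry an N1-N5 bond order of 0.63 at the transition state and an N1-C8 bond order of 0.78. The other two bonds of the backbone carry a C8-C4 bond order of 1.36 and a C4-N5 bond order of 1.12.

And the atoms? The migrating atom shows N1 with a charge of -0.26 e at the reactant end of the path and then N1 with a charge of -0.08 e at the transition state. Its new partner shows N5 with a charge of -0.28 e at the reactant end of the path and then N5 with a charge of -0.19 e at the transition state.

How far have the bonds come? N1-N5 has covered 63% of the way to its product bond order, and N1-C8 has covered 31% of the way to its product bond order. N1-N5 is further along than N1-C8 at the transition state, and along the path the bonds change in one stage. On average the two forming and breaking bonds stand at 47% of their change in bond order at the transition state. The blind forecast that the transition state would be late does not hold: this is a central transition state.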